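Start with what is drawn. The diene partner `CC(=O)N[c:1]1o[cH:8][cH:4][cH:9]1` is a furan ring of five atoms, and its C1, next to the ring oxygen, carries the nitrogen of an acetamide group. C8, on the other side of that oxygen, carries only hydrogen. The other partner `O=C[CH:2]=[CH2:5]` is an alkene whose C2 bears an aldehyde group, while C5 is a plain methylene end. In the product `CC(=O)N[C@@:1]12O[C@@H:8]([CH:4]=[CH:9]1)[C@@H:2](C=O)[CH2:5]2` the bonds C1-C5 and C8-C2 are new bonds. C9-C4 rises to a double bond. C1-C9, C4-C8 and C5-C2 each drop to a single bond. The reacting atoms make a ring of six at the transition state, which is endo, with the aldehyde partner s-cis.

The forecaster reasoned that the amide nitrogen pushes electron density into the furan and that the aldehyde pulls it out of the alkene. It thought that this pairing should bring the barrier under that of a plain furan with a simple alkene. The forecaster argued that joining C1 to C5 and C8 to C2 is not the pairing the orbital coefficients like best, so that some of the gain would go again. For the reaction energy it expected a clear but limited release, since the furan would give up its ring stabilisation and an oxygen bridge and a quaternary carbon would be created.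

Now to the energies, and a convention comes with them: unless something else is named, an energy here is an electronic energy at ωB97M-V/def2-TZVP on geometries from B3LYP-D3(BJ)/def2-SVP in the gas phase, and a barrier is counted from the separated molecules. For this saddle point the calculation finds a barrier of 18.0 kcal/mol in electronic energy above the separated molecules at ωB97M-V/def2-TZVP//B3LYP-D3(BJ)/def2-SVP in the gas phase. On the climb: the blind forecast of 20.0 kcal/mol for the barrier in electronic energy above the separated molecules at ωB97M-V/def2-TZVP//B3LYP-D3(BJ)/def2-SVP in the gas phase lies 2.0 kcal/mol over the calculated value and counts as a hit. The two sides of the equation are separated by a reaction energy of -13.4 kcal/mol in electronic energy between the separate, relaxed molecules of the two sides at ωB97M-V/def2-TZVP//B3LYP-D3(BJ)/def2-SVP in the gas phase. The blind forecast of -16.0 kcal/mol for the reaction energy in electronic energy between the separate, relaxed molecules of the two sides at ωB97M-V/def2-TZVP//B3LYP-D3(BJ)/def2-SVP in the gas phase lies 2.6 kcal/mol under the calculated value.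

That same saddle point can be quoted in other kinds of energy. With vibrations at rest included, going from electronic energy to electronic energy with zero-point energy at B3LYP-D3(BJ)/def2-SVP in the gas phase raises the barrier, counted from the separated molecules, by 1.3 kcal/mol. The enthalpy of activation is the heat content of the transition state minus that of the starting materials, thermal energy of motion included. Here going from electronic energy to enthalpy at B3LYP-D3(BJ)/def2-SVP in the gas phase moves the barrier, counted from the separated molecules, by 0.6 kcal/mol, which counts as about the same. The free energy is another matter: going from electronic energy to free energy (harmonic, 1 atm) at B3LYP-D3(BJ)/def2-SVP in the gas phase raises the barrier, counted from the separated molecules, by 14.4 kcal/mol. With the low modes treated after Grimme, going from electronic energy to free energy (low modes after Grimme, 1 atm) at B3LYP-D3(BJ)/def2-SVP in the gas phase raises the barrier, counted from the separated molecules, by 14.9 kcal/mol. Changing the standard state of the harmonic value leaves a barrier of 30.6 kcal/mol in free energy (harmonic, 1 M) above the separated molecules at ωB97M-V/def2-TZVP//B3LYP-D3(BJ)/def2-SVP in the gas phase.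

What remains is the starting point of the count. The two partners form a complex, and from there the computed climb is a barrier of 20.5 kcal/mol in electronic energy above the complex of the two partners at ωB97M-V/def2-TZVP//B3LYP-D3(BJ)/def2-SVP in the gas phase. In free energy the same starting point gives a barrier of 24.2 kcal/mol in free energy (harmonic, 1 M) above the complex of the two partners at ωB97M-V/def2-TZVP//B3LYP-D3(BJ)/def2-SVP in the gas phase.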